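How high is the barrier for this turn? I go to the drawing. `c1n(Cc2ccc(cc2)OC)nnc1CO[CH2:4][c:1]1n2ccccc2[n:5][c:8]1-[c:6]1[c:9]([F:7])ccc[cH:2]1` The moving part is C8-C6, the bond from a fluorinated six-membered ring to the five-membered ring of a fused bicycle. The step is a rotation about the bond between two aromatic rings, through the plane. I want numbers for this motion. The origin of both geometries and energies is the neural network potential OrbMol v2. Now I read the neighbours of the bond. Next to the axis, C9 bears a fluorine, C2 bears a hydrogen, C1 bears a methylene carbon and N5 is bare. In the flat form C1 lines up with C2, and N5 with C9.

The forecaster judged that in the flat form H2 on C2 pressed against the methylene on C1, including H4, a real but moderate clash softened by the outward splay of substituents on the five-membered ring. Across the bond, the forecaster saw F7 on C9 pointing straight at the lone pair of N5, with little crowding but clear electrostatic repulsion, which made this the less favourable of the planar arrangements. The forecaster reckoned that the methylene could relieve some strain by turning, with one hydrogen straddling the plane or the ether oxygen leaning away, perhaps toward a weak contact with H2. Conjugation between the rings, the forecaster thought, gave a little energy back at planarity and offset part of the penalty. The start was therefore expected to be clearly twisted, a balance between lost conjugation and the methylene clash. The barrier was then estimated by adding the clash at the methylene to the repulsion between fluorine and nitrogen, with relaxation already counted in, and it came out modest.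

Now I turn to the calculation. The scale is gas-phase electronic energy, from the starting form, if nothing else is said. This step has a barrier of 5.8 kcal/mol in electronic energy. A single initial conformer underlies the barrier. The forecast of 3.5 kcal/mol for the barrier in electronic energy came out 2.3 kcal/mol too low. I also note 6.5 kcal/mol as the free energy of activation at 298 K (low modes treated after Grimme). The profile gives 3.7 kcal/mol in electronic energy for the reverse step. The second minimum sits 2.1 kcal/mol above the first in electronic energy. In free energy at 298 K the end lies at 1.5 kcal/mol against the start.

I look at the ring planes next. The angle between the two ring planes is about 45° in the starting form, 12° at the top of the barrier and about 65° in the final form. The guess of 45° for the twist at the start met the computed value. Then I check the bond itself. C8-C6 moves from 1.47 Å through 1.48 Å at the top of the barrier to 1.48 Å. In the starting form the angle N5-C8-C6 is 122°, at the top of the barrier 121°, in the final form 123°. At the top of the barrier the torsion angle C1-C8-C6-C9 comes to 167°. Now the contacts. At the top of the barrier, where C1 meets C2, H4···H2 is down to 1.96 Å. On the edge where N5 faces C9, the closest contact at the top of the barrier is N5···F7 at 2.65 Å.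

A word on where those energies come from. The potential imitates ωB97M-V/def2-TZVPD. I keep one boundary in view. Only this passage was computed, not the one that brings C1 past C9.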